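Two groups sit on the reacting carbons of the alkyne in `[N-:2]=[N+:1]=[O:4].C[C:5]#[C:3]c1ccc(F)cc1>>C[c:5]1[n:2][n:1][o:4][c:3]1-c1ccc(F)cc1`: a methyl group on C5 and, on C3, a phenyl ring that carries fluorine para to the alkyne. As drawn, from left to right, this step is a 1,3-dipolar cycloaddition of nitrous oxide to an alkyne. Nitrous oxide is a chain of three atoms with no substituent on any of them: N2 at one end carries the formal negative charge, N1 in the middle carries the formal positive charge, and O4 at the other end carries no formal charge. Its partner is an internal alkyne, with no hydrogen on C3 or C5, and its two alkyne carbons bear different groups. Two bonds form, O4-C3 between the oxygen end and the aryl-bearing carbon and N2-C5 between the nitrogen end and the methyl-bearing carbon. In the same step O4-N1, drawn double in nitrous oxide, drops to a single bond, and C3-C5, triple in the alkyne, drops to a double bond. The product holds a new five-membered ring of C3, C5, N2, N1 and O4, in which C3 bears O4 and the fluorophenyl group, C5 bears N2 and the methyl group, and no formal charge remains. In the steps of this class two molecules meet at the saddle point; either barrier is a height above the separated molecules; energies, harmonic frequencies and geometries are from B3LYP-D3(BJ)/def2-SVP, each gas ideal, 1 atm, 298.15 K. To the electronic barrier are added the changes in zero-point energy and thermal enthalpy and the entropy term, which is minus the temperature times the change in entropy. A barrier of 36.8 kcal/mol in free energy stands beside this step's electronic barrier of 24.6 kcal/mol: the correction is +12.2 kcal/mol. By itself the entropy term is +12.3 kcal/mol: two molecules that moved freely are one unit at the saddle point, and that motion is now vibration. In the 119 steps counted for this class the median correction is +11.0 kcal/mol, four in five from +10.5 kcal/mol to +12.3 kcal/mol; this step's correction lies inside that range. An estimate for a further step of the class: its electronic barrier and 11.0 kcal/mol on top, give or take 1.3 kcal/mol; at least four counted steps in five bear that out. Applied here the rule yields 35.6 kcal/mol, the calculation 36.8 kcal/mol; that leaves 1.2 kcal/mol, which is inside the margin.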